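`c1co[c:2]([B:9]2OCCO2)c1.C[C:6](=[O:5])[OH:4]`

C2 is a carbon of a furan ring, bonded to the ring oxygen, and it carries B9. That boron stands in a five-membered ring and is bonded to two ring oxygens besides C2. The partner is a carboxylic acid: C6 bears a methyl group, the carbonyl oxygen O5 and the hydroxyl oxygen O4, and H4 is bonded to O4. The reaction as drawn is `c1co[c:2]([B:9]2OCCO2)c1.C[C:6](=[O:5])[OH:4]>>c1co[cH:2]c1.C[C:6]([O:5][B:9]1OCCO1)=[O:4]`. The step drawn here, read from left to right, is a protonolysis of a carbon-boron bond by a carboxylic acid through a six-membered ring. Two bonds form, B9-O5 and C2-H4, and two break, B9-C2 and H4-O4.

What should such a pair do? The forecaster reasoned that the ring oxygen beside C2 would push electron density onto that carbon. It thought C2 would therefore accept H4 readily, and it expected H4-O4 to change before B9-C2. The forecaster pictured B9-C2 letting go only after the saddle, helped by the growing contact between B9 and O5. It concluded that the path would run in two stages, proton delivery with coordination of O5 to B9 and then release of boron from C2. The forecaster argued that the transition state would be central, with H4 substantially transferred and the heavy-atom reorganization incomplete. The forecaster judged the barrier from the neutral cyclic exchange on this activated ring.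

Those are claims to test. Now the path itself. Barriers are counted from the complex of the two partners; unless something else is named they are given in electronic energy, in the gas phase, at B3LYP-D3(BJ)/def2-SVP. Bond orders are Wiberg bond orders in the IAO basis.

What separates B9 from O5 on the way up, and where is H4? At 25% of the stretch of the path in which the bonds change the electronic energy at B3LYP-D3(BJ)/def2-SVP in the gas phase is 10.4 kcal/mol above the complex of the two partners, with B9-O5 at 1.81 Å (bond order 0.42), C2-H4 at 1.99 Å (0.06), B9-C2 at 1.59 Å (0.91), H4-O4 at 0.99 Å (0.75).

Where along this stretch does the transition state lie? The transition state comes at 59% of the stretch of the path in which the bonds change. How far have B9-O5, C2-H4, B9-C2 and H4-O4 come by then? The blind forecast that the transition state would be central holds: judged by how far the bond changes have come at the transition state, 49% on average (under 40% early, over 60% late), the transition state is central; the per cent of the stretch says where it lies on the way, which is another measure.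

And the height of that saddle? The climb comes out as a barrier in electronic energy above the complex of the two partners at ωB97M-V/def2-TZVP//B3LYP-D3(BJ)/def2-SVP in the gas phase that comes to 23.7 kcal/mol. Beside it stands a barrier in electronic energy above the complex of the two partners at B3LYP-D3(BJ)/def2-SVP in the gas phase that comes to 20.2 kcal/mol. The blind forecast of 24.0 kcal/mol for the barrier in electronic energy above the complex of the two partners at B3LYP-D3(BJ)/def2-SVP in the gas phase came out 3.8 kcal/mol too high.

Does H4 leave O4 for C2 as one motion? Along the path H4-O4 and C2-H4 change together. What of H4-O4 set against B9-C2? As to that pair, the blind forecast that H4-O4 would change before B9-C2 along the path has the numbers leaning for it: the bond orders beyond the saddle put H4-O4 ahead, though the lead is not wide enough on every measure for a firm call. And the stages of the path? The forecast that the path would run in two stages does not hold: along the path the bonds change in one stage.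

How much of B9-C2 remains beyond the saddle, and how firmly is B9 joined to O5? At 74% of the stretch of the path in which the bonds change the electronic energy at B3LYP-D3(BJ)/def2-SVP in the gas phase is 16.6 kcal/mol above the complex of the two partners, with B9-O5 at 1.47 Å (bond order 0.83), C2-H4 at 1.13 Å (0.71), B9-C2 at 1.88 Å (0.46), H4-O4 at 1.64 Å (0.12).

The point at 74% of that stretch is not the path's end: its energy stands 29.8 kcal/mol above the minimum at the product end of the path. The calculation gives a -13.2 kcal/mol reaction energy in electronic energy between the minima at the two ends of the path at B3LYP-D3(BJ)/def2-SVP in the gas phase.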